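The groups on the reacting atoms can be read straight off the drawing: `C[N-:8][N+:1]#[C:7]C(F)(F)F.C1COC([C:4]#[CH:2])O1>>C[n:8]1[n:1][c:7](C(F)(F)F)[c:4](C2OCCO2)[cH:2]1`. The step drawn here, read from left to right, is a 1,3-dipolar cycloaddition of a nitrile imine to an alkyne. The nitrile imine `C[N-:8][N+:1]#[C:7]C(F)(F)F` offers a chain of three reacting atoms: N8, N1 and C7. N8 carries a methyl group and the formal negative charge. N1, in the middle, carries the formal positive charge and has no group of its own. C7 carries a trifluoromethyl group and is joined to N1 by a triple bond. The alkyne `[CH:2]#[C:4]C1OCCO1` has its triple bond at the end of the molecule, between C4 and C2. C2 carries one hydrogen. C4 carries a five-membered ring of three carbons and two oxygens, attached through the ring carbon that stands between the two oxygens. Two bonds form, C7-C4 and N8-C2. C7 meets the alkyne carbon that bears the ring, and N8 meets the alkyne carbon that bears hydrogen. C7-N1 and C4-C2 are drawn as triple bonds in the reactants and as ring bonds in the product. New in the product `C[n:8]1[cH:2][c:4](C2OCCO2)[c:7](C(F)(F)F)[n:1]1` is a five-membered ring of two nitrogens and three carbons, drawn with no formal charges. It bears the methyl group on N8, the hydrogen on C2, the trifluoromethyl group on C7 and the oxygen-containing ring on C4. On geometries from B3LYP-D3(BJ)/def2-SVP throughout: electronic energies in the gas phase, with barriers from the complex of the two partners. Between B3LYP-D3(BJ)/def2-SVP and B3LYP-D3(BJ)/def2-TZVP this step's barrier moves by +1.1 kcal/mol: from 7.9 kcal/mol to 9.0 kcal/mol. In its class 121 steps are computed alike, median move +0.8 kcal/mol; the middle eight tenths reach from 0.0 kcal/mol to +1.2 kcal/mol: this step lies inside that span. On a next step computed alike the B3LYP-D3(BJ)/def2-SVP barrier and the class's median together estimate the barrier that B3LYP-D3(BJ)/def2-TZVP would give, allowance 0.8 kcal/mol: in eight of ten cases or more a counted step stayed within the allowance. The bare distance between this step's two barriers is 1.1 kcal/mol; the sum comes to 8.7 kcal/mol with the median, 0.3 kcal/mol away: within the allowance. This step is itself among the 121 steps counted.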